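`C[N@+:2](Cc1ccccc1)([CH2:7][C:5]#[CH:6])[O-:8]`

Let us start with what stands on the nitrogen in the drawing. N2 carries four groups: a methyl group, a benzyl group, the propargyl chain through C7, and O8, with a formal positive charge on N2 and a formal negative charge on O8. C7 is bonded to C5, and C5 is triple-bonded to C6, the end of the chain, which holds one hydrogen. We write the step out: `C[N@+:2](Cc1ccccc1)([CH2:7][C:5]#[CH:6])[O-:8]>>C[N:2](Cc1ccccc1)[O:8][CH:6]=[C:5]=[CH2:7]`. As drawn, from left to right, this step is a [2,3] shift of propargylamine N-oxides to O-allenyl hydroxylamines.

Reading across the arrow, O8 stays on N2 and gains C6 as a partner, so C6-O8 forms, and C7-N2 breaks. C5-C7 rises to a double bond, and C6-C5 goes from triple to double as drawn.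

The saddle point between these two structures and the minima on both sides were optimised at B3LYP-D3(BJ)/def2-SVP in gas phase, and every other level here is a single point on those geometries. Two questions stand on the board. How high is the barrier for this step? How far does that number differ from level to level?

For what comes, unless the sentence names something else, read every energy as electronic energy at B3LYP-D3(BJ)/def2-SVP in the gas phase and every barrier as measured from the reactant at its lowest located minimum. We begin with the single point that keeps the basis set of the optimisation, and then we change the basis set. In electronic energy in the gas phase, the change from B3LYP-D3(BJ)/def2-SVP to B3LYP/def2-SVP//B3LYP-D3(BJ)/def2-SVP moves the barrier, counted from the reactant at its lowest located minimum, by 0.8 kcal/mol: the two values count as about the same. For the second single point, in electronic energy in the gas phase, the change from B3LYP-D3(BJ)/def2-SVP to B3LYP/6-31G(d)//B3LYP-D3(BJ)/def2-SVP moves the barrier, counted from the reactant at its lowest located minimum, by 0.1 kcal/mol: the two values count as about the same.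

Now the heights themselves, in the same order. The level of the optimisation carries a barrier of 17.2 kcal/mol above the reactant at its lowest located minimum, in electronic energy at B3LYP-D3(BJ)/def2-SVP in the gas phase. Going on to the single points, the calculation has a barrier of 16.4 kcal/mol above the reactant at its lowest located minimum, in electronic energy at B3LYP/def2-SVP//B3LYP-D3(BJ)/def2-SVP in the gas phase. The remaining single point yields a barrier of 17.1 kcal/mol above the reactant at its lowest located minimum, in electronic energy at B3LYP/6-31G(d)//B3LYP-D3(BJ)/def2-SVP in the gas phase.

What about the two ends of the path, reactant against product? The level of the optimisation gives a reaction energy that comes to -17.6 kcal/mol between the reactant and the product, each at its lowest located minimum, in electronic energy at B3LYP-D3(BJ)/def2-SVP in the gas phase. The single point that keeps its basis set has a reaction energy that comes to -20.8 kcal/mol between the reactant and the product, each at its lowest located minimum, in electronic energy at B3LYP/def2-SVP//B3LYP-D3(BJ)/def2-SVP in the gas phase. The remaining single point yields a reaction energy that comes to -19.8 kcal/mol between the reactant and the product, each at its lowest located minimum, in electronic energy at B3LYP/6-31G(d)//B3LYP-D3(BJ)/def2-SVP in the gas phase. Outside that comparison, ωB97M-V/def2-TZVP, which benchmarks usually find more accurate, gives this step a barrier of 26.0 kcal/mol and a reaction energy of -11.7 kcal/mol on the same geometries.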